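Note to self, start with what sits where in the step as drawn: `FC(F)(F)[C:6]([CH2:7][C@@H:9](c1ccccc1)[CH:5]=[CH2:3])=[CH2:8]>>FC(F)(F)[C:6](=[CH2:7])[CH2:8][CH2:3]/[CH:5]=[CH:9]/c1ccccc1`. C9 carries the phenyl ring and is joined to C7 and to C5, and C5 belongs to a vinyl group whose terminal carbon is C3. C6 carries the trifluoromethyl group, is joined to C7, and has a double bond to the methylene end C8. Read along the chain: C3, C5, C9, C7, C6, C8, with a double bond at each end. In the product drawing the phenyl ring is still on C9 and the trifluoromethyl group is still on C6.

What has to change, straight from the drawing: C9-C7 breaks and C3-C8 forms. C5-C9 rises to a double bond, and so does C7-C6. C3-C5 drops to a single bond, and so does C6-C8.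

As drawn, from left to right, this step is a Cope rearrangement.

From these structures the forecaster expected one passage through a six-membered cyclic transition state, a single saddle with no discrete diradical between the two ends. The forecaster reasoned that the phenyl group on C9 would stabilise radical character building up at C9 during the stretching of C9-C7. The forecaster concluded that the breaking of C9-C7 should run ahead of the formation of C3-C8. The forecaster argued that conjugation in the product should keep the transition state from coming late, and that it would lie near the middle of the path. The forecaster reasoned that the barrier should equal a parent-type barrier minus the stabilisation from the phenyl group.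

Now the path, with C3-C8 and C9-C7 as the two bonds to watch. What follows is electronic energy at B3LYP-D3(BJ)/def2-SVP in the gas phase wherever nothing else is named, with each barrier counted from the minimum at the reactant end of the path. Bond orders are Wiberg bond orders in the IAO basis. On the climb, at 24% of the stretch of the path in which the bonds change the electronic energy at B3LYP-D3(BJ)/def2-SVP in the gas phase is 16.8 kcal/mol above the minimum at the reactant end of the path, with C3-C8 at 2.39 Å (bond order 0.15), C9-C7 at 1.77 Å (0.80).

How high is the transition state? The calculation gives a 25.5 kcal/mol barrier in electronic energy above the minimum at the reactant end of the path at B3LYP-D3(BJ)/def2-SVP in the gas phase. Next to it stands a 32.4 kcal/mol barrier in electronic energy above the minimum at the reactant end of the path at ωB97M-V/def2-TZVP//B3LYP-D3(BJ)/def2-SVP in the gas phase. The blind forecast of 30.0 kcal/mol for the barrier in electronic energy above the minimum at the reactant end of the path at B3LYP-D3(BJ)/def2-SVP in the gas phase came out 4.5 kcal/mol too high.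

Where does the transition state lie? The transition state comes at 49% of the stretch of the path in which the bonds change. The blind forecast that the transition state would be central holds: judged by how far the bond changes have come, the transition state is central.

And how do C3-C8 and C9-C7 compare along the stretch? C3-C8 reaches half of its change at 54% of the stretch of the path in which the bonds change, and C9-C7 reaches half of its change at 49% of that stretch. The blind forecast that C9-C7 would change before C3-C8 along the path stays open: the calculation does not settle it. As for the shape of the path, the forecast that the path would run in one stage holds: the path runs in one stage.

Then, for C3-C8 and C9-C7, at 99% of the stretch of the path in which the bonds change the electronic energy at B3LYP-D3(BJ)/def2-SVP in the gas phase is 3.6 kcal/mol above the minimum at the reactant end of the path, with C3-C8 at 1.59 Å (bond order 0.93), C9-C7 at 2.54 Å (0.06). The point at 99% of that stretch is not the path's end: its energy stands 9.7 kcal/mol above the minimum at the product end of the path. The step has a reaction energy of -6.1 kcal/mol in electronic energy between the minima at the two ends of the path at B3LYP-D3(BJ)/def2-SVP in the gas phase.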